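How do the bonds change when this nitrone meets acrylamide, and how high is the barrier for that step?

The ring in which the bonds change can be read off the reaction as drawn: `C=CC[N+:1](=[CH2:2])[O-:6].NC(=O)[CH:4]=[CH2:8]>>C=CC[N:1]1[CH2:2][CH2:8][C@H:4](C(N)=O)[O:6]1`. At the transition state the reacting atoms form a ring of five atoms: N1, C2, C8, C4 and O6. Let us take them one partner at a time. Three of them belong to the nitrone `C=CC[N+:1](=[CH2:2])[O-:6]`. There N1 carries the allyl group and a formal plus charge, C2 is a methylene end doubly bonded to N1, and O6 is singly bonded to N1 and carries a formal minus charge. The other two belong to acrylamide `[CH2:8]=[CH:4]C(N)=O`. In that molecule C8 is the methylene end of the carbon-carbon double bond, and C4 is the carbon that bears the amide group.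

Now walk round the atoms. The nitrone offers two ends, C2 and O6, and the double bond of the amide offers two ends, C8 and C4. The drawing pairs C2 with C8 and O6 with C4. So C2-C8 forms and O6-C4 forms, both in the same step. C2-N1 drops to a single bond, and C8-C4 drops to a single bond. In the product `C=CC[N:1]1[CH2:2][CH2:8][C@H:4](C(N)=O)[O:6]1`, N1 and O6 carry no formal charge and remain bonded to each other. The amide group stands on C4, the carbon bonded to O6, and C4 is now a stereocentre. The allyl group stays on N1, and its double bond has no labelled atom. The transition state of this step is endo, with the amide carbonyl group s-cis to the reacting C8-C4 double bond.

Each number in a solvent rests on single points at the gas-phase geometries, in electronic energy at B3LYP-D3(BJ)/def2-SVP, and is set against the gas phase; the barrier is counted from the complex of the two partners; up to 0.5 kcal/mol counts as about the same. The calculation gives this step a barrier of 10.3 kcal/mol in the gas phase. With the conductor-like model, acetonitrile raises the barrier by 0.7 kcal/mol; toluene raises it by 0.4 kcal/mol: the second counts as about the same as in the gas phase. With SMD, acetonitrile leaves the barrier unchanged to the tenth of a kcal/mol; toluene leaves it unchanged to the tenth of a kcal/mol: both count as about the same as in the gas phase. Between the conductor-like model and SMD the barrier differs most for acetonitrile: by 0.7 kcal/mol, SMD's being the lower. The charges are IAO charges. The labelled atoms are N1, C2 and O6 of the nitrone and C4 and C8 of the amide as drawn, and at them C2-C8 and O6-C4 form, C2-N1 and C8-C4 drop to a single bond, and N1-O6 is the fifth bond that changes, drawn single on both sides. Signs aside, the labelled atoms bear 0.27 e less charge at the transition state than at the reactant end of the path. Take 100 steps computed alike whose labelled atoms bear over 0.10 e less charge, signs aside, at the transition state: acetonitrile in the conductor-like model lowers the barrier in 31 of them, leaves it about the same in 36 and raises it in 33; this step is among the 33 with the higher barrier; in SMD acetonitrile leaves this step's barrier about the same.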